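The groups come first, and the drawing of the step holds them all: `Cl[C:7]1=[CH:6]CC[CH:5]=[CH:2]1.CCOC(=O)[C:8]#[C:3]C(F)(F)F>>CCOC(=O)[C:8]1=[C:3](C(F)(F)F)[C@H:6]2CC[C@@H:5]1[CH:2]=[C:7]2Cl`. In the ring on the left, chlorine sits on C7, and C7 stands right beside C6, one of the two ring carbons that take a new bond. The other such carbon, C5, has C2 beside it, and C2 carries only hydrogen. The ring's two methylene carbons form the link between C5 and C6. The alkyne has an ester group on C8 and a trifluoromethyl group on C3, so its two carbons carry different groups. As drawn, C6-C3 forms, joining the trifluoromethyl end of the alkyne to the ring carbon beside the chlorine. C5-C8 forms as well, joining the ester end to the carbon beside C2. In the ring, C6-C7 and C2-C5 each drop to a single bond, and C7-C2 rises to a double bond. C3-C8, drawn triple, stands double in the product. As drawn, from left to right, this step is a Diels-Alder reaction with an alkyne as the dienophile. Turning an acyl group about its bond to the alkyne carbon can give more than one saddle point, and only one of them is given here, so its barrier is not shown to be the lowest; in a check of twelve reactions of ester and ketone alkynes (b3lyp-d3bj with def2-svp, three starts each, one group turned) two or three were found, the next about as high as the lowest on ten.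

How high is the climb to this saddle point? What becomes of that figure when the same structures are taken at other levels? And where does the step end?

The setting, unless another is named: electronic energy, ωB97M-V/def2-TZVP//B3LYP-D3(BJ)/def2-SVP, the gas phase, with a barrier measured from the separated molecules. The climb comes out as a barrier of 12.1 kcal/mol in electronic energy above the separated molecules at ωB97M-V/def2-TZVP//B3LYP-D3(BJ)/def2-SVP in the gas phase.

Now hold the atoms where they are and change only the way the energy is worked out. One set of structures, the saddle point and the minima on both sides as optimised at B3LYP-D3(BJ)/def2-SVP, gives a barrier in electronic energy above the separated molecules in the gas phase of 4.4 kcal/mol at B3LYP-D3(BJ)/def2-SVP, 9.0 kcal/mol at B3LYP-D3(BJ)/def2-TZVP, 11.9 kcal/mol at ωB97X-D/6-311+G(d,p), 9.9 kcal/mol at ωB97X-D/def2-SVP and 12.1 kcal/mol at ωB97M-V/def2-TZVP.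

Take each one against the level that built the structures. From B3LYP-D3(BJ)/def2-SVP to B3LYP-D3(BJ)/def2-TZVP//B3LYP-D3(BJ)/def2-SVP the barrier, counted from the separated molecules, rises by 4.6 kcal/mol; both barriers are in electronic energy in the gas phase. Next in line, from B3LYP-D3(BJ)/def2-SVP to ωB97X-D/def2-SVP//B3LYP-D3(BJ)/def2-SVP the barrier, counted from the separated molecules, rises by 5.5 kcal/mol; both barriers are in electronic energy in the gas phase. And for the remaining one, from B3LYP-D3(BJ)/def2-SVP to ωB97X-D/6-311+G(d,p)//B3LYP-D3(BJ)/def2-SVP the barrier, counted from the separated molecules, rises by 7.5 kcal/mol; both barriers are in electronic energy in the gas phase.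

That leaves the end of the path, where the product `CCOC(=O)[C:8]1=[C:3](C(F)(F)F)[C@H:6]2CC[C@@H:5]1[CH:2]=[C:7]2Cl` keeps the chlorine on C7, the ester group on C8 and the trifluoromethyl group on C3. The step shows a reaction energy of -56.3 kcal/mol in electronic energy between the minima at the two ends of the path at ωB97M-V/def2-TZVP//B3LYP-D3(BJ)/def2-SVP in the gas phase. The calculation gives a reaction energy of -54.5 kcal/mol in electronic energy between the minima at the two ends of the path at B3LYP-D3(BJ)/def2-SVP in the gas phase.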